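Take a look at the reaction on the board: `CN(C)[C:9](=[CH2:1])[O:5][CH2:7]/[CH:6]=[CH:4]/C1CC1>>CN(C)[C:9]([CH2:1][C@H:4](C1CC1)[CH:6]=[CH2:7])=[O:5]`. Which bonds have to be made and broken? C1-C4 forms and O5-C7 breaks. That makes one new carbon-carbon bond, and one carbon-oxygen bond is lost. No atom comes in from outside: the reactant `C=C(OC/C=C/C1CC1)N(C)C` and the product `C=C[C@H](CC(=O)N(C)C)C1CC1` are isomers.

Now read the reactant along its chain. Where does the chain start? At C1, a methylene end, joined by a double bond to C9. C9 also carries the dimethylamino group and O5. O5 is bonded to C7, a methylene group, and C7 is bonded to C6. C6 is joined by a double bond to C4, and C4 carries the cyclopropyl group. You have two double bonds, C1-C9 and C6-C4, with O5 and C7 between C9 and C6. C1 and C4, the two ends of this chain, are the atoms that meet.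

What happens to the other bonds of the chain? C1-C9 drops to a single bond, and so does C6-C4. C9-O5 rises to a double bond, and so does C7-C6. What do you have in the product? O5 is the carbonyl oxygen of a dimethylamide group at C9. C1 is a methylene group between C9 and C4. C6 and C7 make up a vinyl group on C4. C4 carries a hydrogen, the cyclopropyl group, C6 and C1, four different groups, and the product as drawn has a stereocentre there.

What shape does the calculation find for the saddle point? At the transition state the reacting atoms C1, C9, O5, C7, C6 and C4 form a ring of six atoms, a chair. How high is that saddle point?

Each number in a solvent rests on single points at the gas-phase geometries, in electronic energy at B3LYP-D3(BJ)/def2-SVP, and is set against the gas phase; the barrier is counted from the minimum at the reactant end of the path; up to 0.5 kcal/mol counts as about the same. The calculation gives this step a barrier of 19.0 kcal/mol in the gas phase. In acetonitrile the conductor-like model lowers the barrier by 0.6 kcal/mol and SMD raises it by 0.1 kcal/mol: the second counts as about the same as in the gas phase. In toluene the conductor-like model lowers the barrier by 0.3 kcal/mol and SMD raises it by 0.2 kcal/mol: both count as about the same as in the gas phase. Between the two solvents in the conductor-like model the barrier differs by 0.3 kcal/mol, which counts as about the same. The charges are IAO charges. The labelled atoms are C1, C4, C6, C7, C9 and O5, the six atoms of the chain as drawn, and at them C1-C4 forms, O5-C7 breaks, C9-O5 and C7-C6 rise to double bonds, and C1-C9 and C6-C4 drop to single bonds. The labelled atoms bear 0.15 e more charge, whatever its sign, at the transition state than at the reactant end of the path. Of every 100 steps computed alike whose labelled atoms bear over 0.10 e more charge, signs aside, at the transition state, acetonitrile in the conductor-like model lowers the barrier in 64, leaves it about the same in 20 and raises it in 16: this step is one of the 64 with the lower barrier; in SMD acetonitrile leaves this step's barrier about the same.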